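Start with what hangs on the reacting atoms. The first partner, `Br[C:9]#[N+:7][O-:8]`, is a short chain of three atoms: C9 carries a bromine, N7 sits in the middle with a formal positive charge, and O8 ends the chain with a formal negative charge. The second partner, `CC/[CH:6]=[CH:1]/[N+](=O)[O-]`, is an alkene. Its C1 bears the nitro group, and its C6 bears an ethyl group. The product is `CC[C@@H:6]1[C:9](Br)=[N:7][O:8][C@H:1]1[N+](=O)[O-]`, a ring of five atoms in which C6, C9, N7, O8 and C1 are joined in that sequence. The bromine is still on C9, the ethyl group still on C6, and the nitro group still on C1, which now also holds the ring oxygen.

Reading the two drawings against each other gives the bookkeeping. C9-C6 forms, joining the bromine-bearing carbon to the ethyl-bearing carbon. O8-C1 forms, joining the oxygen end to the nitro-bearing carbon. The triple bond C9-N7 drops to a double bond. The alkene bond C6-C1 drops to a single bond. The reacting atoms close a ring of five at the transition state.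

That leaves the things a drawing cannot tell. How high is the climb? Do the carbon-carbon bond and the carbon-oxygen bond close side by side, or one after the other? Where do the atoms stand partway along, and where near the end?

A word on conventions before any value appears: energies are given in electronic energy at B3LYP-D3(BJ)/def2-SVP in the gas phase, unless something else is named, and a barrier is counted from the complex of the two partners. Likewise, by bond order is meant the Wiberg bond order in the IAO basis, by charge the IAO charge.

The height comes first. For the top of the path the calculation gives a barrier in electronic energy above the complex of the two partners at B3LYP-D3(BJ)/def2-SVP in the gas phase that comes to 10.6 kcal/mol. A single-point check on the same geometry yields a barrier in electronic energy above the complex of the two partners at ωB97M-V/def2-TZVP//B3LYP-D3(BJ)/def2-SVP in the gas phase that comes to 13.9 kcal/mol.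

Now walk the path itself, watching the two gaps that have to close: the one between the bromine-bearing carbon and the ethyl-bearing carbon, and the one between the oxygen and the nitro-bearing carbon. The place to look is around the middle of the stretch, past the top, where both contacts can be read side by side. In the computed path, 51% into the stretch of the path in which the bonds change, the electronic energy at B3LYP-D3(BJ)/def2-SVP in the gas phase stands at 4.1 kcal/mol above the complex of the two partners; C9-C6 is 1.89 Å long (bond order 0.64), O8-C1 is 2.16 Å long (0.42).

What is the sequence of the two closures over the whole stretch? On that question, along the path C9-C6 changes before O8-C1.

The remaining thing to check is the product end. There the ring is as drawn, with the nitro group and the ring oxygen both on C1, and the point of interest is what lengths the two new ring bonds have settled at and where the energy stands. At the close of the walk, 98% into the stretch of the path in which the bonds change, the electronic energy at B3LYP-D3(BJ)/def2-SVP in the gas phase stands at 36.2 kcal/mol below the complex of the two partners; C9-C6 is 1.55 Å long (bond order 0.96), O8-C1 is 1.53 Å long (0.90).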